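Look at the two partners as drawn. `CCOC(=O)C(C)(C)[C:9]#[CH:4]` is a terminal alkyne: C4 is the end carbon and still carries its own hydrogen, while C9 is bonded to a carbon holding two methyl groups and the ethyl ester group. `C[S:3][OH:5]` is a small molecule: S3 carries a methyl group and O5, and O5 carries H5.

The step as drawn is `CCOC(=O)C(C)(C)[C:9]#[CH:4].C[S:3][OH:5]>>CCOC(=O)C(C)(C)/[CH:9]=[CH:4]/[S@:3](C)=[O:5]`. As drawn, from left to right, this step is a syn addition of a sulfenic acid to an alkyne over five centres, giving the vinyl sulfoxide.

Reading the labels across the arrow, C9-H5 forms, C4-S3 forms and O5-H5 breaks. So the hydrogen ends up on the carbon next to the two methyl groups, and sulfur ends up on the end carbon. The triple bond of the alkyne is a double bond in the product, and O5 stays on sulfur as the sulfoxide oxygen, with S3-O5 going from a single to a double bond as drawn. The ester group and its two methyl neighbours come through with no bond drawn as changing.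

As someone who has to plan around such a step, I have two plain questions. How high is the barrier, and what is the energy of the whole step? A third question comes with any computed barrier: how far does the figure differ from one level of theory to another?

The saddle point and the minima on both sides were optimised at B3LYP-D3(BJ)/def2-SVP. Each of the other levels is a single-point energy on those same structures. For the working figures, unless the sentence names something else, read every energy as electronic energy at B3LYP-D3(BJ)/def2-SVP in the gas phase and every barrier as measured from the separated molecules.

The calculation gives a 7.3 kcal/mol barrier at B3LYP-D3(BJ)/def2-SVP in the gas phase, in electronic energy, above the separated molecules. For the whole step, the figure to note is a reaction energy of -27.0 kcal/mol at B3LYP-D3(BJ)/def2-SVP in the gas phase, in electronic energy, between the separate, relaxed molecules of the two sides.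

Now stay with that method and change the basis set. This single point gives a 7.7 kcal/mol barrier at B3LYP-D3(BJ)/6-31G(d)//B3LYP-D3(BJ)/def2-SVP in the gas phase, in electronic energy, above the separated molecules. Its energy for the whole step is a reaction energy of -31.9 kcal/mol at B3LYP-D3(BJ)/6-31G(d)//B3LYP-D3(BJ)/def2-SVP in the gas phase, in electronic energy, between the separate, relaxed molecules of the two sides. Set against the starting figure, from B3LYP-D3(BJ)/def2-SVP to B3LYP-D3(BJ)/6-31G(d)//B3LYP-D3(BJ)/def2-SVP the barrier, counted from the separated molecules, moves by 0.4 kcal/mol: the two values count as about the same; both barriers are in electronic energy in the gas phase.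

Next, keep that basis set and change the method. The saddle point now stands at a 13.5 kcal/mol barrier at M06-2X/6-31G(d)//B3LYP-D3(BJ)/def2-SVP in the gas phase, in electronic energy, above the separated molecules. Across the step, the computed figure is a reaction energy of -26.6 kcal/mol at M06-2X/6-31G(d)//B3LYP-D3(BJ)/def2-SVP in the gas phase, in electronic energy, between the separate, relaxed molecules of the two sides. Against the starting figure, from B3LYP-D3(BJ)/def2-SVP to M06-2X/6-31G(d)//B3LYP-D3(BJ)/def2-SVP the barrier, counted from the separated molecules, rises by 6.2 kcal/mol; both barriers are in electronic energy in the gas phase.

A third method comes next, on the basis set used for the optimisation. Here the computed value is a 12.3 kcal/mol barrier at ωB97X-D/def2-SVP//B3LYP-D3(BJ)/def2-SVP in the gas phase, in electronic energy, above the separated molecules. The step as a whole comes to a reaction energy of -26.2 kcal/mol at ωB97X-D/def2-SVP//B3LYP-D3(BJ)/def2-SVP in the gas phase, in electronic energy, between the separate, relaxed molecules of the two sides. On the same comparison, from B3LYP-D3(BJ)/def2-SVP to ωB97X-D/def2-SVP//B3LYP-D3(BJ)/def2-SVP the barrier, counted from the separated molecules, rises by 5.0 kcal/mol; both barriers are in electronic energy in the gas phase.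

That method stays for one remaining level, with a different basis set. This single point yields a 14.0 kcal/mol barrier at ωB97X-D/def2-TZVP//B3LYP-D3(BJ)/def2-SVP in the gas phase, in electronic energy, above the separated molecules. For the step from end to end, it yields a reaction energy of -33.7 kcal/mol at ωB97X-D/def2-TZVP//B3LYP-D3(BJ)/def2-SVP in the gas phase, in electronic energy, between the separate, relaxed molecules of the two sides. Finally, from B3LYP-D3(BJ)/def2-SVP to ωB97X-D/def2-TZVP//B3LYP-D3(BJ)/def2-SVP the barrier, counted from the separated molecules, rises by 6.7 kcal/mol; both barriers are in electronic energy in the gas phase.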